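`C[C@H:6]1[CH:3]=[C:7](c2ccccc2F)[CH2:2][S:9]1(=O)=O`

A methyl group sits on C6 and a fluorophenyl group sits on C7. C6 and C2 are each bonded to S9, which carries two oxygens. C2 is a methylene carbon, and C3 carries one hydrogen and is double-bonded to C7. The reaction as drawn is `C[C@H:6]1[CH:3]=[C:7](c2ccccc2F)[CH2:2][S:9]1(=O)=O>>C/[CH:6]=[CH:3]/[C:7](c1ccccc1F)=[CH2:2].O=[S:9]=O`.

The step drawn here, read from left to right, is a cheletropic loss of sulfur dioxide from a 3-sulfolene to a diene.

The ring of the reactant has five members. C6-S9 and C2-S9 break. C6-C3 rises to a double bond, C7-C2 rises to a double bond, and C3-C7 drops to a single bond.

From these structures one would expect both carbon-sulfur bonds to lengthen within one transition state, with no open-chain intermediate on the way. The forecaster reasoned that the path should run in one stage through one saddle point. The forecaster reasoned that stretching C6-S9 should put partial electron deficiency on C6 and that the methyl group should stabilise it. It judged this effect to be more direct than that of the aryl group, and it expected C6-S9 to run ahead of C2-S9 along the path. The forecaster reasoned that the products would lie somewhat above the reactant in electronic energy, and it concluded that the transition state should be central. It expected the methyl and aryl groups to shave a little off the barrier of the unsubstituted ring.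

From here on the reaction is followed by calculation, and the level is B3LYP-D3(BJ)/def2-SVP in the gas phase and the energies are given in electronic energy, unless something else is named; a barrier is counted from the minimum at the reactant end of the path. By bond order is meant the Wiberg bond order in the IAO basis.

On the computed path the atoms to watch are C6, C2 and S9, and at 2% of the stretch of the path in which the bonds change the electronic energy at B3LYP-D3(BJ)/def2-SVP in the gas phase is 6.1 kcal/mol above the minimum at the reactant end of the path, with C6-S9 at 1.91 Å (bond order 0.68), C2-S9 at 1.85 Å (0.72).

Where does the transition state lie? The transition state comes at 56% of the stretch of the path in which the bonds change. The blind forecast that the transition state would be central holds: judged by how far the bond changes have come, the transition state is central.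

How high is the climb to that point? The calculation finds a barrier in electronic energy above the minimum at the reactant end of the path at B3LYP-D3(BJ)/def2-SVP in the gas phase that comes to 19.8 kcal/mol. Beside it stands a barrier in electronic energy above the minimum at the reactant end of the path at ωB97M-V/def2-TZVP//B3LYP-D3(BJ)/def2-SVP in the gas phase that comes to 32.6 kcal/mol. The blind forecast of 31.0 kcal/mol for the barrier in electronic energy above the minimum at the reactant end of the path at B3LYP-D3(BJ)/def2-SVP in the gas phase came out 11.2 kcal/mol too high.

Do the two carbon-sulfur bonds change together or one after the other? C6-S9 reaches half of its change at 48% of the stretch of the path in which the bonds change, and C2-S9 reaches half of its change at 60% of that stretch. The blind forecast that C6-S9 would change before C2-S9 along the path has the numbers leaning in its favour: they put C6-S9 ahead, though not by enough on every measure for a firm call. As for the shape of the path, the forecast that the path would run in one stage holds: along the path the bonds change in one stage.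

Attention now returns to C6-S9 and C2-S9, and at 99% of the stretch of the path in which the bonds change the electronic energy at B3LYP-D3(BJ)/def2-SVP in the gas phase is 10.6 kcal/mol above the minimum at the reactant end of the path, with C6-S9 at 2.87 Å (bond order 0.04), C2-S9 at 2.70 Å (0.10).

The point at 99% of that stretch is not the path's end: its energy stands 8.9 kcal/mol above the minimum at the product end of the path. The step has a 1.7 kcal/mol reaction energy in electronic energy between the minima at the two ends of the path at B3LYP-D3(BJ)/def2-SVP in the gas phase. This step's reaction energy is better taken from ωB97M-V/def2-TZVP, which on the same geometries gives +14.5 kcal/mol.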